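`C[N+:4](C)([C@@H:7](C1CC1)[CH:2]=[CH2:8])[O-:9]>>C[N:4](C)[O:9][CH2:8]/[CH:2]=[CH:7]\C1CC1`

`CC(C)[C@@H:7]([CH:2]=[CH2:8])[N+:4](C)(C)[O-:9]>>CC(C)/[CH:7]=[CH:2]\[CH2:8][O:9][N:4](C)C`

Each of the two reactions drawn here, read from left to right, is a [2,3]-Meisenheimer rearrangement of an allylic amine oxide.

One group separates the two starting materials: the cyclopropyl member has a cyclopropyl ring on C7, and the isopropyl member has an isopropyl group on that same carbon. The rest of the two drawings is identical. Each molecule is a tertiary amine oxide. N4 carries two methyl groups and O9, with a formal positive charge on the nitrogen and a formal negative charge on the oxygen, and its remaining bond goes to C7. Besides the varied group, C7 bears one hydrogen and a vinyl group, made up of C2 and the terminal methylene carbon C8. The bench chemist reads the same changes in both reactions. The C8-O9 bond forms and the C7-N4 bond breaks. C2-C7 rises to a double bond, and C8-C2 drops to a single bond. The varied group therefore sits directly on a reacting atom, one that gives up its bond to nitrogen. Each product is a neutral hydroxylamine ether, in which the dimethylamino nitrogen stays attached to O9 and O9 is now joined to the methylene carbon C8. Its new alkene is drawn cis, and the varied group stays on C7.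

A gap is called only where it is larger than 1.0 kcal/mol; either member's barrier starts from the reactant at its lowest located minimum; both kinds of energy are computed on one set of geometries, optimised at B3LYP-D3(BJ)/def2-SVP, with the harmonic frequencies from there; the level B3LYP-D3(BJ)/def2-SVP and the gas phase apply to every barrier here; 298.15 K and 1 atm, ideal gas, are the conditions of the free energies.

In electronic energy one finds a barrier of 13.3 kcal/mol for the cyclopropyl member and of 15.0 kcal/mol for the isopropyl member, a gap of 1.7 kcal/mol with the cyclopropyl member as the lower.

For the cyclopropyl member the barrier in free energy is 12.1 kcal/mol, for the isopropyl member it is 13.7 kcal/mol, a gap of 1.6 kcal/mol with the cyclopropyl member as the lower.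

From electronic energy to free energy the cyclopropyl member's barrier moves by -1.2 kcal/mol and the isopropyl member's by -1.3 kcal/mol: the gap (the isopropyl member's barrier less the cyclopropyl member's) goes from +1.7 kcal/mol to +1.6 kcal/mol and so moves by 0.1 kcal/mol.

Taking the counted pairs of the class together, 196 pairs of 103 reactions, a gap moves by 0.6 kcal/mol in the median where a barrier moves by 1.2 kcal/mol (sizes alone), and by 1.0 kcal/mol or less in eight pairs of ten; where the gap is called in electronic energy, in 110 pairs, the order holds in free energy in 94, turns in none and is too close to call in 16; this pair is among those counted.

As for a further pair of this class, take the gap in electronic energy as the estimate of the gap in free energy, usually to within 1.0 kcal/mol; a barrier by itself moves by 1.2 kcal/mol in the median, at least twice as far as a gap (0.6 kcal/mol); the 1.0 kcal/mol comes from the spread of the gaps' moves and says nothing of the error of the harmonic treatment.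

Worked on this pair: a move of 0.1 kcal/mol, within the allowance of 1.0 kcal/mol; and the order stands: the lower barrier is the cyclopropyl member's in electronic energy and in free energy.

How often such an estimate holds was counted on some computed cases of the class; for further cases it may hold less often.

On the same geometries the more reliable ωB97M-V/def2-TZVP gives electronic barriers of 24.9 kcal/mol for the cyclopropyl member and 25.3 kcal/mol for the isopropyl member. By those values the two barriers are too close to rank. In free energy, by the same corrections as above, they become 23.7 kcal/mol for the cyclopropyl member and 24.0 kcal/mol for the isopropyl member, so there the two barriers are too close to rank.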